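In the reactant `C/[CH:4]=[CH:5]/[CH2:6][O:3]/[CH:1]=[CH:8]/c1ccoc1`, a methyl group sits on C4 and a furan ring on C8; the furan is bound through a ring carbon that is not adjacent to its oxygen. Each of these two carbons is one end of a drawn double bond, C4 to C5 and C8 to C1, and both double bonds are drawn trans. O3 joins the two carbon chains, bonded to the methylene carbon C6 and to the vinylic carbon C1. The step leads to `C[C@@H:4]([CH:5]=[CH2:6])[C@@H:8](c1ccoc1)[CH:1]=[O:3]`. As drawn, from left to right, this step is a Claisen-type [3,3]-sigmatropic rearrangement of an allyl vinyl or allyl aryl ether, sulfide or amine. C8-C4 forms and O3-C6 breaks. C1-O3 rises to a double bond, and C6-C5 rises to a double bond. C8-C1 drops to a single bond, and C5-C4 drops to a single bond. New in the product are an aldehyde group at C1 and a terminal vinyl group, made up of C5 and C6, on C4; C4 and C8, now joined, each bear one hydrogen and are drawn with a defined configuration. In this class one molecule passes through the saddle point; level, geometries and harmonic frequencies: B3LYP-D3(BJ)/def2-SVP, gas phase; both barriers count from the reactant at its lowest located minimum. To the electronic barrier is added the change in zero-point energy, the energy that a molecule's vibrations keep even at absolute zero. -1.7 kcal/mol: that is the correction of this step, whose barrier is 24.5 kcal/mol in electronic energy and 22.8 kcal/mol with zero-point energy. Counted over 2,211 of the class's steps, the correction has a median of -1.4 kcal/mol; the middle four fifths reach from -1.8 kcal/mol to -0.9 kcal/mol; the step told here lies inside that range. With only the electronic barrier of a further step in hand: take off 1.4 kcal/mol, keep 0.5 kcal/mol as margin; at least four of five counted steps lay inside. Checked on this step itself: 23.1 kcal/mol from the rule, 22.8 kcal/mol from the calculation, a distance of 0.3 kcal/mol, inside the margin.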